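At the reactant end of the path stands `[H]/[O+:3]=[C-:2]/[CH:5](O)[C:1](=C)N`, with every bond still as drawn. C5 carries a hydrogen, a hydroxyl group and two carbon neighbours. One neighbour is C2, which bears a formal negative charge and is drawn with a double bond to the protonated, formally positive O3. The other neighbour is C1, the carbon that holds the amino group and the terminal methylene end. The product is `C=[C:1](N)/[C:2]([OH:3])=[CH:5]\O`. Here C1, with its amino group and its methylene end unchanged, is attached to C2, and C5 keeps only C2 as carbon neighbour.

Read from the drawings, the whole aminovinyl group moves from one carbon to the adjacent one. C2-C1 forms. C1-C5 breaks. In the drawn structures C2-O3 drops to a single bond, leaving an ordinary hydroxyl group on C2, and C2-C5 rises to a double bond. The formal charges on C2 and O3 are gone in the product. C1, C2 and C5 are the reacting carbons, so the transition state contains a ring of three atoms, with C1 bridging the C2-C5 edge.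

Several things are left open by the drawings. How high is the barrier to this shift? Where in the course of the bond changes does the transition state lie? How are the lengths and bond orders of C2-C1 and C1-C5 distributed at points on either side of it? Does the path pause anywhere on the way?

Two conventions are needed for what comes next. On the energies, barriers are counted from the minimum at the reactant end of the path; unless something else is named they are given in electronic energy, in the gas phase, at B3LYP-D3(BJ)/def2-SVP. On the bonds, bond orders are Wiberg bond orders in the IAO basis.

On the general form of the path the calculation gives a plain statement: the path has a single stage. The place to look on the reactant side of the summit is the triangle itself, namely the distance from the migrating C1 to its new partner C2 and to its old partner C5. According to the calculation, 23% into the stretch of the path in which the bonds change, the electronic energy at B3LYP-D3(BJ)/def2-SVP in the gas phase stands at 16.2 kcal/mol above the minimum at the reactant end of the path; C2-C1 is 1.99 Å long (bond order 0.27), C1-C5 is 1.67 Å long (0.74).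

The next matter is the summit. In the calculation, the transition state comes at 44% of the stretch of the path in which the bonds change, and judged by how far the bond changes have come, the transition state is central. For the two bonds of the migrating carbon the calculation locates the midpoints of their changes individually: C2-C1 is half changed at 44% of the stretch of the path in which the bonds change, and C1-C5 is half changed at 48% of that stretch. The height of the summit comes out of the calculation as a barrier of 22.1 kcal/mol in electronic energy above the minimum at the reactant end of the path at B3LYP-D3(BJ)/def2-SVP in the gas phase. A single-point energy on the same geometries gives a barrier of 24.7 kcal/mol in electronic energy above the minimum at the reactant end of the path at ωB97M-V/def2-TZVP//B3LYP-D3(BJ)/def2-SVP in the gas phase.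

What remains is the product side of the summit. The quantities to inspect are again the two distances from C1, along with the energy relative to the starting minimum. The calculation finds that 75% into the stretch of the path in which the bonds change, the electronic energy at B3LYP-D3(BJ)/def2-SVP in the gas phase stands at 9.2 kcal/mol above the minimum at the reactant end of the path; C2-C1 is 1.57 Å long (bond order 0.90), C1-C5 is 2.06 Å long (0.17).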